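Here is the step as drawn: `CS[C@@H]1[C@@H](C)[C@H:6]2[N:3]=[N:4][C@@H:5]1[CH:8]=[N:2]2>>CS[C@@H]1[C@@H](C)[CH:6]=[N:2][CH:8]=[CH:5]1.[N:4]#[N:3]`. Which groups sit at the reacting atoms? C5 and C6 each bear one hydrogen, and so does C8, while N2 bears none. The ring carbon next to C5 carries the methylthio group, and the ring carbon next to C6 carries a methyl group. As drawn, from left to right, this step is a retro-Diels-Alder loss of dinitrogen from the bicyclic adduct of an azine and an alkene. What is the reactant? It is a bicyclic molecule with C5 and C6 as its bridgeheads, spanned by three bridges of two atoms each: N3 and N4 joined by a double bond, C8 and N2 joined by a double bond, and the two substituted carbons. Which bonds break? Two of them: C5-N4 and N3-C6. The pair N3 and N4 leaves as dinitrogen, in which N4-N3 rises to a triple bond. What remains is a six-membered ring with one nitrogen. What is new in it? C5-C8 rises to a double bond, C6-N2 rises to a double bond, and N2-C8 drops to a single bond. Both barriers are electronic energies in the gas phase, counted from the reactant at its lowest located minimum, on geometries from B3LYP-D3(BJ)/def2-SVP. 6.6 kcal/mol at B3LYP-D3(BJ)/def2-SVP, 10.4 kcal/mol at ωB97M-V/def2-TZVP: this step's barrier moves by +3.8 kcal/mol between the two. In its class, 376 steps computed alike, the same change comes to +3.3 kcal/mol in the median and to between +2.8 kcal/mol and +3.8 kcal/mol in eight of ten: this step lies at the upper edge of that span. A next step of this class computed alike: its barrier at B3LYP-D3(BJ)/def2-SVP plus the class's median, give or take 0.5 kcal/mol, is what to expect at ωB97M-V/def2-TZVP: it held in eight of ten or more of these steps. For this step the sum of 6.6 kcal/mol and the median is 9.9 kcal/mol; the barrier at ωB97M-V/def2-TZVP is 10.4 kcal/mol, 0.5 kcal/mol away, within the allowance; without the median the distance is 3.8 kcal/mol. The 376 steps counted do not include this step.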